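`FC(F)(F)[C@H:2]([CH2:1][CH:4]=[CH2:9])[C:3](c1ccccc1)=[CH2:7]`

I start with the ring. At the transition state the reacting atoms form a ring of six atoms, and its shape is a boat. The atoms are C1, C2, C3, C7, C9 and C4. Now the step as drawn: `FC(F)(F)[C@H:2]([CH2:1][CH:4]=[CH2:9])[C:3](c1ccccc1)=[CH2:7]>>FC(F)(F)/[CH:2]=[C:3](\c1ccccc1)[CH2:7][CH2:9][CH:4]=[CH2:1]`.

I read the left side. C2 carries the trifluoromethyl group and one hydrogen. It is bonded to C1 and to C3. C1 is a methylene joined to C4. C4 is double-bonded to the end carbon C9. C3 carries the phenyl group and is double-bonded to the end carbon C7.

Now the right side, bond by bond. C9-C7 forms. C1-C2 breaks. C4-C1 rises to a double bond. C2-C3 rises to a double bond. C9-C4 drops to a single bond. C3-C7 drops to a single bond. The trifluoromethyl group stays on C2, and the phenyl group stays on C3. C1 ends up as a terminal methylene. I have the whole bond change now.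

The step drawn here, read from left to right, is a Cope rearrangement.

The saddle point and the minima on both sides were optimised at B3LYP-D3(BJ)/def2-SVP. Every other level here is a single point on those structures. I have three open questions. How high is the barrier? What separates the two sides in energy? How far does each number differ from level to level?

What follows is electronic energy at B3LYP-D3(BJ)/def2-SVP in the gas phase wherever nothing else is named, with each barrier counted from the reactant at its lowest located minimum. I begin with the level of the geometry. The calculation finds a 38.9 kcal/mol barrier in electronic energy above the reactant at its lowest located minimum at B3LYP-D3(BJ)/def2-SVP in the gas phase. For the two sides I note a reaction energy of 1.2 kcal/mol in electronic energy between the separate, relaxed molecules of the two sides at B3LYP-D3(BJ)/def2-SVP in the gas phase.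

I move on. The same saddle point now comes out as a 43.8 kcal/mol barrier in electronic energy above the reactant at its lowest located minimum at M06-2X/6-311+G(d,p)//B3LYP-D3(BJ)/def2-SVP in the gas phase. The two sides stand at a reaction energy of 1.8 kcal/mol in electronic energy between the separate, relaxed molecules of the two sides at M06-2X/6-311+G(d,p)//B3LYP-D3(BJ)/def2-SVP in the gas phase. I write down the shift. Set against B3LYP-D3(BJ)/def2-SVP, M06-2X/6-311+G(d,p)//B3LYP-D3(BJ)/def2-SVP raises the barrier, counted from the reactant at its lowest located minimum, by 5.0 kcal/mol, both in electronic energy in the gas phase.

One more pass remains. Here I get a 46.4 kcal/mol barrier in electronic energy above the reactant at its lowest located minimum at ωB97M-V/def2-TZVP//B3LYP-D3(BJ)/def2-SVP in the gas phase. The two sides come to a reaction energy of 1.4 kcal/mol in electronic energy between the separate, relaxed molecules of the two sides at ωB97M-V/def2-TZVP//B3LYP-D3(BJ)/def2-SVP in the gas phase. Again I write down the shift. Set against B3LYP-D3(BJ)/def2-SVP, ωB97M-V/def2-TZVP//B3LYP-D3(BJ)/def2-SVP raises the barrier, counted from the reactant at its lowest located minimum, by 7.5 kcal/mol, both in electronic energy in the gas phase.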